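In `CN(C)[C:7](=[CH2:9])[O:6][CH2:4]/[CH:1]=[CH:3]/Br` the reacting atoms run in one chain: the methylene carbon C9 is doubly bonded to C7, C7 is bonded to O6, O6 to the methylene carbon C4, C4 to C1, and C1 is doubly bonded to C3. Two groups sit directly on this chain. C7 carries a dimethylamino group, and C3 carries a bromine atom across the double bond from C4. In the product `CN(C)[C:7]([CH2:9][C@H:3](Br)[CH:1]=[CH2:4])=[O:6]` the chain has been rejoined at its ends. C9-C3 forms and O6-C4 breaks. C7-O6 rises to a double bond, and so does C4-C1. C9-C7 drops to a single bond, and so does C1-C3. C3, still bearing bromine, becomes a stereocentre, and C7 ends as the carbonyl carbon of a dimethylamide group. At the transition state the reacting atoms form a ring of six atoms in a chair shape.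

What would one anticipate from these structures alone? The forecaster reasoned that the dimethylamino group on C7 acts as a donor and would stabilise positive character developing on the fragment that holds the oxygen. It reasoned that O6-C4 should therefore lengthen before C9-C3 makes progress. The forecaster judged the bromine on C3 to be a minor influence that should not add to the barrier. It expected a clearly exothermic step, since a ketene aminal and an ether bond would be exchanged for an amide carbonyl and an alkene. The forecaster thought this should keep the transition state from lying late, and it concluded that the position would be central. The barrier was expected to lie under that of the unsubstituted parent because of the donor. The forecaster pictured a single event through one saddle, and it expected no intermediate.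

Two conventions come ahead of the numbers. For the energies, the level is B3LYP-D3(BJ)/def2-SVP in the gas phase and the energies are given in electronic energy, unless something else is named; a barrier is counted from the minimum at the reactant end of the path. For the bonds, by bond order is meant the Wiberg bond order in the IAO basis.

The place to look at the reactant end is the gap between the two chain ends and the ether bond opposite it: at 3% of the stretch of the path in which the bonds change the electronic energy at B3LYP-D3(BJ)/def2-SVP in the gas phase is 8.3 kcal/mol above the minimum at the reactant end of the path, with C9-C3 at 2.66 Å (bond order 0.06), O6-C4 at 1.48 Å (0.87). The top of the profile is a barrier of 19.4 kcal/mol in electronic energy above the minimum at the reactant end of the path at B3LYP-D3(BJ)/def2-SVP in the gas phase. Beside it, a single-point refinement on the same geometry yields a barrier of 24.8 kcal/mol in electronic energy above the minimum at the reactant end of the path at ωB97M-V/def2-TZVP//B3LYP-D3(BJ)/def2-SVP in the gas phase. On the height, the blind forecast of 24.0 kcal/mol for the barrier in electronic energy above the minimum at the reactant end of the path at B3LYP-D3(BJ)/def2-SVP in the gas phase lies 4.6 kcal/mol over the calculated value.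

Where along the bond changes does this summit stand? The transition state comes at 38% of the stretch of the path in which the bonds change. The blind forecast that the transition state would be central does not hold: judged by how far the bond changes have come, the transition state is early.

Beyond the summit the same two distances remain the ones to watch, now on the product side: at 73% of the stretch of the path in which the bonds change the electronic energy at B3LYP-D3(BJ)/def2-SVP in the gas phase is 3.0 kcal/mol above the minimum at the reactant end of the path, with C9-C3 at 1.95 Å (bond order 0.76), O6-C4 at 2.17 Å (0.12). As to the number of events along the way, the blind forecast that the path would run in one stage holds: the path runs in one stage.

There remains the sequence of the two bonds. In the calculation O6-C4 reaches half of its change at 40% of the stretch of the path in which the bonds change, and C9-C3 reaches half of its change at 51% of that stretch. Concerning that sequence, the blind forecast that O6-C4 would change before C9-C3 along the path has the numbers leaning in its favour: they put O6-C4 ahead, though not by enough on every measure for a firm call.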